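Student: How much does the barrier of this step differ from one level of theory to another?

Tutor: Let us begin with the groups on the reacting atoms in the drawing: `C[N+:8](C)([CH2:9][CH3:4])[CH-:1][c:7]1ccccn1>>[CH2:4]=[CH2:9].C[N:8](C)[CH2:1][c:7]1ccccn1`. N8 carries the positive charge and bears two methyl groups, an ethyl group joined through C9, and C1. C1 carries the negative charge and is bonded to C7, a carbon of the pyridine ring next to the ring nitrogen. C4 is the terminal carbon of the ethyl group, and H4 is bonded to it.

Now compare the two sides. H4 passes from C4 to C1, so H4-C1 forms and H4-C4 breaks. C9-N8 breaks as well, and C4-C9 rises to a double bond in the alkene. The step drawn here, read from left to right, is an alpha',beta elimination of a free ammonium ylide over five centres, the ylide carbon taking the beta hydrogen, giving an alkene and a tertiary amine.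

The saddle point and the minima on both sides were optimised at B3LYP-D3(BJ)/def2-SVP, and every other level here is a single point on those optimised structures. How high is the barrier at each level? Where do the separated products stand? And how far does each of the other levels stand from the level of the geometry?

Barriers are counted from the reactant at its lowest located minimum; unless something else is named they are given in electronic energy, in the gas phase, at B3LYP-D3(BJ)/def2-SVP. For the optimised saddle point, the calculation finds a 17.4 kcal/mol barrier in electronic energy above the reactant at its lowest located minimum at B3LYP-D3(BJ)/def2-SVP in the gas phase. Next comes a 17.9 kcal/mol barrier in electronic energy above the reactant at its lowest located minimum at B3LYP-D3(BJ)/6-31G(d)//B3LYP-D3(BJ)/def2-SVP in the gas phase. A different functional then brings a 19.9 kcal/mol barrier in electronic energy above the reactant at its lowest located minimum at PBE0-D3(BJ)/def2-SVP//B3LYP-D3(BJ)/def2-SVP in the gas phase. The third functional yields a 23.7 kcal/mol barrier in electronic energy above the reactant at its lowest located minimum at ωB97X-D/def2-SVP//B3LYP-D3(BJ)/def2-SVP in the gas phase. With the triple-zeta basis set, the step has a 24.1 kcal/mol barrier in electronic energy above the reactant at its lowest located minimum at ωB97X-D/def2-TZVP//B3LYP-D3(BJ)/def2-SVP in the gas phase.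

Now turn to the products, taking the levels in the same order. The step has a reaction energy in electronic energy between the separate, relaxed molecules of the two sides at B3LYP-D3(BJ)/def2-SVP in the gas phase that comes to -13.3 kcal/mol. Next stands a reaction energy in electronic energy between the separate, relaxed molecules of the two sides at B3LYP-D3(BJ)/6-31G(d)//B3LYP-D3(BJ)/def2-SVP in the gas phase that comes to -14.7 kcal/mol. The following level brings a reaction energy in electronic energy between the separate, relaxed molecules of the two sides at PBE0-D3(BJ)/def2-SVP//B3LYP-D3(BJ)/def2-SVP in the gas phase that comes to -9.4 kcal/mol. After it comes a reaction energy in electronic energy between the separate, relaxed molecules of the two sides at ωB97X-D/def2-SVP//B3LYP-D3(BJ)/def2-SVP in the gas phase that comes to -13.2 kcal/mol. The series closes with a reaction energy in electronic energy between the separate, relaxed molecules of the two sides at ωB97X-D/def2-TZVP//B3LYP-D3(BJ)/def2-SVP in the gas phase that comes to -16.9 kcal/mol.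

Finally, set each barrier against the one at the level of the geometry. For the first of the other levels, in electronic energy in the gas phase, the change from B3LYP-D3(BJ)/def2-SVP to B3LYP-D3(BJ)/6-31G(d)//B3LYP-D3(BJ)/def2-SVP moves the barrier, counted from the reactant at its lowest located minimum, by 0.5 kcal/mol, which counts as about the same. For the second, in electronic energy in the gas phase, the change from B3LYP-D3(BJ)/def2-SVP to PBE0-D3(BJ)/def2-SVP//B3LYP-D3(BJ)/def2-SVP raises the barrier, counted from the reactant at its lowest located minimum, by 2.5 kcal/mol. For the third, in electronic energy in the gas phase, the change from B3LYP-D3(BJ)/def2-SVP to ωB97X-D/def2-SVP//B3LYP-D3(BJ)/def2-SVP raises the barrier, counted from the reactant at its lowest located minimum, by 6.3 kcal/mol. And for the fourth, in electronic energy in the gas phase, the change from B3LYP-D3(BJ)/def2-SVP to ωB97X-D/def2-TZVP//B3LYP-D3(BJ)/def2-SVP raises the barrier, counted from the reactant at its lowest located minimum, by 6.7 kcal/mol.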